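Look at the groups on the reacting atoms in this reaction: `C[C@@H:3]1[CH2:9][C:4](=O)[O:8]1>>C[CH:3]=[CH2:9].O=[C:4]=[O:8]`. The step drawn here, read from left to right, is a loss of carbon dioxide from a beta-lactone ([2+2] cycloreversion to an alkene).

What do you see on each of the four labelled atoms of the reactant? C3 carries a methyl group and a hydrogen, and as drawn it is a stereocentre. C9 is a methylene carbon with two hydrogens. C4 is the carbonyl carbon, and its doubly bonded oxygen has no label. O8 is the ring oxygen, the singly bonded oxygen of the ester group. How are these atoms linked? Follow the ring round: C3 to C9, C9 to C4, C4 to O8, O8 back to C3. That makes a four-membered ring of three carbons and one oxygen, with the ester group built into it. The methyl group is the one carbon substituent on this ring.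

Which bonds change? Two ring bonds break, C9-C4 and C3-O8, and they lie opposite each other in the ring. The other two ring bonds stay: C9-C3 rises to a double bond, and O8-C4 rises to a double bond. What comes out? Two molecules, `[CH2:9]=[CH:3]C` and `O=[C:4]=[O:8]`. One is propene: its new carbon-carbon double bond joins C3 and C9, C3 now bears the methyl group and one hydrogen with no stereocentre, and C9 is a methylene end. The other is carbon dioxide: C4 now bears two double bonds, one to O8 and one to the unlabelled oxygen.

Geometries from B3LYP-D3(BJ)/def2-SVP; on them electronic energies in the gas phase, barriers from the reactant at its lowest located minimum. At B3LYP-D3(BJ)/def2-SVP this step's barrier is 37.1 kcal/mol, at ωB97M-V/def2-TZVP 41.3 kcal/mol: a move by +4.2 kcal/mol. In its class, 166 steps computed alike, the same change comes to +6.4 kcal/mol in the median and to between +4.3 kcal/mol and +8.0 kcal/mol in eight of ten: this step lies under the lower end of that span. A next step of this class computed alike: its barrier at B3LYP-D3(BJ)/def2-SVP plus the class's median, give or take 2.1 kcal/mol, is what to expect at ωB97M-V/def2-TZVP: it held in eight of ten or more of these steps. Held against this step: the sum, 43.5 kcal/mol, lies 2.2 kcal/mol from the barrier at ωB97M-V/def2-TZVP, 41.3 kcal/mol: outside the allowance.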